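In `C/[N+:7]([CH2-:2])=[CH:1]/[C:5](C)=[O:10]` N7 carries a formal positive charge and a methyl group. It is double-bonded to C1 and single-bonded to C2, a methylene end with a formal negative charge. C1 bears one hydrogen and an acetyl group, with C5 as the carbonyl carbon and O10 as the oxygen, while C2 bears two hydrogens and no other group. The partner, `Br[C:8]#[CH:3]`, is an alkyne with two distinct ends: C8 bears the bromine and C3 bears a hydrogen. The acetyl group stands on one end of the chain C1, N7, C2, and the bromine stands on one end of the triple bond, so two ways of joining the molecules can be drawn.

One way joins the bromine-bearing C8 to the methylene end C2, and C3 to C1, as in `C/[N+:7]([CH2-:2])=[CH:1]/[C:5](C)=[O:10].Br[C:8]#[CH:3]>>C[N:7]1[CH2:2][C:8](Br)=[CH:3][C@H:1]1[C:5](C)=[O:10]`. Here C1-C3 and C2-C8 form, and the product is `C[C:5](=[O:10])[C@@H:1]1[CH:3]=[C:8](Br)[CH2:2][N:7]1C`. This is the substituted carbon at unsubstituted carbon path. The other way joins C8 to C1, the carbon with the acetyl group, and C3 to C2, as in `C/[N+:7]([CH2-:2])=[CH:1]/[C:5](C)=[O:10].Br[C:8]#[CH:3]>>C[N:7]1[CH2:2][CH:3]=[C:8](Br)[C@H:1]1[C:5](C)=[O:10]`. Here C1-C8 and C2-C3 form, and the product is `C[C:5](=[O:10])[C@@H:1]1[C:8](Br)=[CH:3][CH2:2][N:7]1C`. This is the substituted carbon at substituted carbon path. Two bonds form on each path, and each product holds a five-membered ring with one nitrogen. In each product N7 keeps its methyl group and has lost its formal charge, C1 keeps the acetyl group, C1-N7, a double bond as drawn, is a single bond, and C3-C8, a triple bond as drawn, is a double bond. The paths use the same chain and the same alkyne, and they differ in which alkyne carbon goes to which chain end.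

The new bonds can be followed by length and by bond order, and bond orders are Wiberg bond orders in the IAO basis, at B3LYP-D3(BJ)/def2-SVP. Three questions are open. Which new bond of each pair is the shorter at the transition state? How far has each one come? How high is each barrier?

Both transition states have the acetyl carbonyl group s-cis to the reacting C1-N7 double bond. Take the pairing of C8 with C2, where C1 meets the hydrogen-bearing C3. C1-C3 at the transition state of the substituted carbon at unsubstituted carbon path, 2.60 Å, is longer than C2-C8, 2.36 Å. In terms of bond order, C1-C3 has covered 17% of the way to its product bond order at the transition state of the substituted carbon at unsubstituted carbon path, and C2-C8 has covered 24% of the way to its product bond order.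

Now take the pairing of C8 with C1, where C2 meets the hydrogen-bearing C3. C1-C8 at the transition state of the substituted carbon at substituted carbon path, 2.53 Å, is longer than C2-C3, 2.43 Å. In terms of bond order, C1-C8 has covered 18% of the way to its product bond order at the transition state of the substituted carbon at substituted carbon path, and C2-C3 has covered 22% of the way to its product bond order.

The energies come next, and the level is ωB97M-V/def2-TZVP//B3LYP-D3(BJ)/def2-SVP in the gas phase, the energies are given in electronic energy and a barrier is counted from the separated molecules, unless something else is named. Set side by side, the barrier in electronic energy above the separated molecules at ωB97M-V/def2-TZVP//B3LYP-D3(BJ)/def2-SVP in the gas phase on the substituted carbon at substituted carbon path, 5.2 kcal/mol, and that on the substituted carbon at unsubstituted carbon path, 5.1 kcal/mol, are about the same. As a gap, the barrier in electronic energy above the separated molecules at ωB97M-V/def2-TZVP//B3LYP-D3(BJ)/def2-SVP in the gas phase of the substituted carbon at unsubstituted carbon path and that of the substituted carbon at substituted carbon path lie 0.1 kcal/mol apart, which counts as about the same. The substituted carbon at unsubstituted carbon path and the substituted carbon at substituted carbon path lie too close to name a winner.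

What can be said of the two saddle points themselves? For the pairing of C8 with C1, the two bond orders can be compared directly: at the transition state of the substituted carbon at substituted carbon path, C2-C3 and C1-C8 are about equally far along. And where do the saddle points stand along their paths? The calculation places them plainly: the transition state is early in both paths. What of the two products? The reaction energy in electronic energy between the separate, relaxed molecules of the two sides at ωB97M-V/def2-TZVP//B3LYP-D3(BJ)/def2-SVP in the gas phase on the substituted carbon at substituted carbon path, -77.7 kcal/mol, and that on the substituted carbon at unsubstituted carbon path, -78.1 kcal/mol, are about the same. The level used for the geometries gives a second pair of barriers: the barrier in electronic energy above the separated molecules at B3LYP-D3(BJ)/def2-SVP in the gas phase on the substituted carbon at substituted carbon path, 1.5 kcal/mol, and that on the substituted carbon at unsubstituted carbon path, 1.8 kcal/mol, are about the same.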